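Look at the reactant `[H]/N=[C:7](/C)[CH:8](O)[C:2](=C)[OH:1]` and see what sits on the reacting atoms. C7 is an imine carbon: it carries a doubly bonded nitrogen with one hydrogen, a methyl group, and C8. C8 bears a hydroxyl group and one hydrogen, and it links C7 to C2. C2 is an enol carbon: it carries a terminal methylene group through a double bond, and the hydroxyl oxygen O1. The products are `C=[C:2]=[CH:8]O` and `[H]/N=[C:7](/C)[OH:1]`. What has to happen to get there? The bond C7-O1 forms. The bond C8-C7 breaks, and so the molecule falls into two parts. The bond C2-O1 breaks, and C8-C2 rises to a double bond. You can trace the reacting atoms O1, C2, C8 and C7 round a ring of four atoms.

What would you say with only these drawings in hand? The forecaster reasoned that the imine nitrogen could take up electron density as a lone pair of O1 adds to C7. It therefore expected the addition of O1 to C7 to come first, with the cleavage of C8-C7 expected to trail. The forecaster pictured that cleavage as a distinct second stage of the path. The forecaster judged that trading a carbon-carbon single bond for a cumulated double bond should cost energy, so it expected a late transition state. For the barrier, the forecaster argued that the four-membered ring and the unfavourable character of such a shift should make the step costly.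

Now walk along the path with me. Two conventions before any number: the level is B3LYP-D3(BJ)/def2-SVP in the gas phase and the energies are given in electronic energy, unless something else is named; a barrier is counted from the minimum at the reactant end of the path. And by bond order is meant the Wiberg bond order in the IAO basis.

Where do the atoms of the ring stand at the start of the stretch? Keep your eye on the distance from O1 to C7: 4% into the stretch of the path in which the bonds change, the electronic energy at B3LYP-D3(BJ)/def2-SVP in the gas phase stands at 29.0 kcal/mol above the minimum at the reactant end of the path; C7-O1 is 2.14 Å long (bond order 0.07), C8-C7 is 1.56 Å long (0.93), C2-O1 is 1.40 Å long (0.97).

Next, look for the top of the path. How high is it? The calculation gives a barrier in electronic energy above the minimum at the reactant end of the path at B3LYP-D3(BJ)/def2-SVP in the gas phase that comes to 89.0 kcal/mol. With the second functional on the same geometries you get a barrier in electronic energy above the minimum at the reactant end of the path at ωB97M-V/def2-TZVP//B3LYP-D3(BJ)/def2-SVP in the gas phase that comes to 90.4 kcal/mol. On the height, then, the blind forecast of 50.0 kcal/mol for the barrier in electronic energy above the minimum at the reactant end of the path at B3LYP-D3(BJ)/def2-SVP in the gas phase came out 39.0 kcal/mol too low.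

Where along the stretch is that top? In the computed path the transition state lies at 59% of the stretch of the path in which the bonds change. Regarding its position, the blind forecast that the transition state would be late does not hold: judged by how far the bond changes have come, the transition state is central.

Which of the bonds at C7 moves when? For the new bond, C7-O1 is half changed at 47% of the stretch of the path in which the bonds change, and for the carbon-carbon bond, C8-C7 is half changed at 64% of that stretch. The blind forecast that C7-O1 would change before C8-C7 along the path holds: along the path C8-C7 lags behind C7-O1.

Is there a break in the course of the path? The forecast that the path would run in two stages does not hold: the path runs in one stage.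

Finally, go to the product end and check the same three distances, now with the two fragments in mind: 98% into the stretch of the path in which the bonds change, the electronic energy at B3LYP-D3(BJ)/def2-SVP in the gas phase stands at 52.7 kcal/mol above the minimum at the reactant end of the path; C7-O1 is 1.38 Å long (bond order 1.01), C8-C7 is 2.31 Å long (0.07), C2-O1 is 2.33 Å long (0.02).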